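Groups first, read straight off `O=[C:6]=[CH:1]Cl.FC(F)(F)[CH:2]=[O:8]>>O=[C:6]1[C@H:1](Cl)[C@H:2](C(F)(F)F)[O:8]1`: C1 carries a chlorine and a hydrogen and is doubly bonded to C6, and C6 carries its outer oxygen through another double bond, so C6 is the middle carbon of a ketene unit. In the other molecule, C2 carries a hydrogen and a trifluoromethyl group and is doubly bonded to O8. That molecule is an aldehyde, trifluoroacetaldehyde, with three fluorines on the carbon next to C2.

What has to happen to reach the product? In `O=[C:6]1[O:8][C@@H:2](C(F)(F)F)[C@H:1]1Cl` a ring has closed, with three carbons and one oxygen, four ring atoms in all, so this is a beta-lactone. Tracing the atoms round it: the ring runs C6, C1, C2, O8 and back to C6. C6 holds its outer oxygen as the lactone carbonyl and now has single bonds to C1 and O8. C1 is bonded to C6 and C2 and still has its chlorine and hydrogen. C2 is bonded to C1 and O8 and still has its hydrogen and trifluoromethyl group.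

So two new bonds form, one between two carbons and one between carbon and oxygen: C1-C2 forms and C6-O8 forms. C1-C6 drops to a single bond, and C2-O8 drops to a single bond. The outer carbon-oxygen double bond on C6 is drawn double on both sides, so it stays out of the bookkeeping. No atom leaves: everything in the two starting molecules ends up in the product, and none of the drawn structures carries a formal charge. C1 and C2 each start as doubly bonded carbons and end with four single bonds, and each is a stereocentre in the product as drawn, with four different substituents.

How high is the barrier on the way to that ring?

No structure was relaxed in a solvent: each number there rests on single points at the gas-phase geometries and is set against the gas phase; energies are electronic, at B3LYP-D3(BJ)/def2-SVP, the barrier counted from the complex of the two partners; 0.5 kcal/mol or less counts as about the same.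

The calculation finds a barrier of 16.8 kcal/mol in the gas phase.

In the conductor-like model acetonitrile raises the barrier by 0.2 kcal/mol and toluene raises it by 0.1 kcal/mol: both count as about the same as in the gas phase.

In SMD acetonitrile lowers the barrier by 0.1 kcal/mol and toluene lowers it by 0.2 kcal/mol: both count as about the same as in the gas phase.

Which of the two continuum models is used, the conductor-like one or SMD, moves the barrier by no more than 0.5 kcal/mol for either solvent.

By charge is meant the IAO charge.

The labelled atoms as drawn are the chlorine-bearing carbon C1 and the middle ketene carbon C6, plus the aldehyde carbon C2 and the aldehyde oxygen O8; C1-C2 and C6-O8 form, while C1-C6 and C2-O8 drop to single bonds.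

Signs aside, the labelled atoms bear about as much charge at the transition state as at the reactant end of the path.

In every 100 steps computed alike whose labelled atoms bear about as much charge, signs aside, at the transition state, acetonitrile in the conductor-like model lowers the barrier in 51, raises it in 16 and leaves it about the same in 33: this step belongs to the 33 with about the same barrier; in SMD acetonitrile leaves this step's barrier about the same.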